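On seeing the two structures, the forecaster thought of a dipolar addition in which a chain of three nitrogen atoms closes onto a carbon-carbon double bond. The structures themselves are `C[N:3]=[N+:2]=[N-:4]` and `[CH2:9]=[C:7](C)CC`, and the product `CC[C@@:7]1(C)[CH2:9][N:3](C)[N:2]=[N:4]1` holds a ring of five atoms. In the product N3 still bears its methyl group and is joined to the methylene carbon C9. N4 is joined to C7, the carbon that bears a methyl and an ethyl group.

The forecaster reasoned that the open methylene carbon would let its nitrogen come closer than the fully substituted carbon would. It reasoned further that the more nucleophilic end of the nitrogen chain goes to the substituted carbon, so that the difference between the two lengths should be softened, but this premise is mistaken: the more nucleophilic end is the methyl-bearing N3, not N4. The bond at the methylene carbon was still expected to be the shorter of the two. On the energy, the forecaster argued that an alkene with only alkyl groups should react sluggishly with a weakly polarised partner. The two alkyl groups were expected to help a little through the orbital energy of the alkene, and the forecaster thought that their size would take that help away again. Because two new single bonds are paid for with pi bonds, the forecaster expected much energy to be released and the transition state to come early, with both new bonds still long.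

For naming the two molecules, partner A is `C[N:3]=[N+:2]=[N-:4]`, which bears N2, N3 and N4, and partner B is `[CH2:9]=[C:7](C)CC`, which bears C7 and C9. In the calculation the path has a single stage, and the reacting atoms form a ring of five atoms at the saddle point, which has a single imaginary frequency of 396i cm-1. Geometry comes next, beginning at the methylene end. The optimised saddle point shows an N3-C9 distance of 2.16 Å at the transition state, against an N3-C9 distance of 1.46 Å at the product end of the path. On this length, the blind forecast of 2.15 Å for N3-C9 at the transition state is 0.01 Å shorter than the calculated value and counts as a hit. At the substituted carbon the same structure has an N4-C7 distance of 2.18 Å, and the path ends with an N4-C7 distance of 1.50 Å at the product end of the path. The blind forecast of 2.30 Å for N4-C7 at the transition state is 0.12 Å longer than the calculated value and counts as a hit. Set side by side, N3-C9 at the transition state, 2.16 Å, and N4-C7, 2.18 Å, are about the same.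

How far the electrons have moved is a separate question from the distances. For what comes next, the charges are IAO charges and the bond orders are of Wiberg's kind, in the IAO basis, at B3LYP-D3(BJ)/def2-SVP. By this count N3-C9 has made 33% of its change in bond order at the transition state, and N4-C7 has made 34% of its change in bond order. Within partner B the calculation finds C9-C7 with a bond order of 1.53. As to the place of the saddle point along the path, the blind forecast that the transition state would be early holds: the transition state is early.

The exchange of charge between the two molecules can be read from the orbitals and from the fragments. Among the frontier orbitals, the gap from the HOMO of partner B to the LUMO of partner A at B3LYP-D3(BJ)/def2-SVP, 5.9 eV, is smaller than the gap from the HOMO of partner A to the LUMO of partner B at B3LYP-D3(BJ)/def2-SVP, 7.5 eV. At the saddle point partner A has taken up 0.06 e of charge at the transition state.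

The height of the saddle point remains. One convention applies: unless something else is named, an energy here is an electronic energy at ωB97M-V/def2-TZVP on geometries from B3LYP-D3(BJ)/def2-SVP in the gas phase, and a barrier is counted from the separated molecules. The cost can be split into the bending of each molecule and what they recover from each other: the 21.5 kcal/mol of electronic energy to distort partner A, the 8.0 kcal/mol of electronic energy to distort partner B and the electronic interaction energy of -13.9 kcal/mol between them add up to the barrier of 15.6 kcal/mol in electronic energy above the separated molecules at B3LYP-D3(BJ)/def2-SVP in the gas phase. Of the two molecules, the electronic distortion energy of partner B at B3LYP-D3(BJ)/def2-SVP in the gas phase, 8.0 kcal/mol, is smaller than that of partner A, 21.5 kcal/mol. The end of the path lies at a -32.8 kcal/mol reaction energy in electronic energy between the separate, relaxed molecules of the two sides at ωB97M-V/def2-TZVP//B3LYP-D3(BJ)/def2-SVP in the gas phase. With the geometry kept, a change of functional and basis set gives a 20.6 kcal/mol barrier in electronic energy above the separated molecules at M06-2X/6-311+G(d,p)//B3LYP-D3(BJ)/def2-SVP in the gas phase. The reference treatment yields a 21.8 kcal/mol barrier in electronic energy above the separated molecules at ωB97M-V/def2-TZVP//B3LYP-D3(BJ)/def2-SVP in the gas phase. Regarding that height, the blind forecast of 22.0 kcal/mol for the barrier in electronic energy above the separated molecules at ωB97M-V/def2-TZVP//B3LYP-D3(BJ)/def2-SVP in the gas phase lies 0.2 kcal/mol over the calculated value and counts as a hit.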